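The azomethine ylide `C/[N+:2]([CH2-:9])=[CH:4]/[C:8](C)=O` has two carbon ends around N2. C9 is a bare methylene end with a formal negative charge, and it is joined to N2, which bears a formal positive charge and a methyl group. C4 is joined to N2 by a double bond; it bears one hydrogen and an acetyl group, whose carbonyl carbon is C8. The alkyne `OC[C:1]#[CH:3]` offers two different carbons. C1 carries a hydroxymethyl group, and C3 carries a hydrogen atom.

Each ylide end can meet either alkyne carbon, and that gives two paths from the same pair of molecules. The substituted carbon at substituted carbon path, `C/[N+:2]([CH2-:9])=[CH:4]/[C:8](C)=O.OC[C:1]#[CH:3]>>C[N:2]1[CH2:9][CH:3]=[C:1](CO)[C@@H:4]1[C:8](C)=O`, forms C4-C1 and C9-C3. Its product is `CC(=O)[C@H]1C(CO)=CCN1C`, with the acetyl and hydroxymethyl groups on neighbouring ring atoms. The substituted carbon at unsubstituted carbon path, `C/[N+:2]([CH2-:9])=[CH:4]/[C:8](C)=O.OC[C:1]#[CH:3]>>C[N:2]1[CH2:9][C:1](CO)=[CH:3][C@H:4]1[C:8](C)=O`, forms C4-C3 and C9-C1. Its product is `C[C:8](=O)[C@@H:4]1[CH:3]=[C:1](CO)[CH2:9][N:2]1C`, where the hydroxymethyl group stands on a ring atom joined to the methylene carbon C9. Each of these products holds a five-membered ring, and in both the two alkyne carbons are joined by a double bond and the C4-N2 double bond has become a single bond.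

From the structures alone, one would expect the acetyl group to pull electron density away from C4. The forecaster reasoned that the filled orbital of the ylide would sit mainly on C9 and that the empty orbital of the alkyne would be larger on C3. That pairing should join C9 to C3 and C4 to C1. The forecaster argued that the hydroxyl hydrogen could reach the acetyl oxygen with C1 over C4, and that this contact would be absent with C3 over C4. The forecaster judged that these two factors would outweigh the cost of neighbouring acetyl and hydroxymethyl groups. The forecaster expected that the substituted carbon at substituted carbon path would have the lower barrier.

The level is ωB97M-V/def2-TZVP//B3LYP-D3(BJ)/def2-SVP in the gas phase and the energies are given in electronic energy, unless something else is named; a barrier is counted from the separated molecules. The blind forecast that the substituted carbon at substituted carbon path would have the lower barrier does not hold: the barrier in electronic energy above the separated molecules at ωB97M-V/def2-TZVP//B3LYP-D3(BJ)/def2-SVP in the gas phase on the substituted carbon at substituted carbon path, 4.5 kcal/mol, and that on the substituted carbon at unsubstituted carbon path, 4.7 kcal/mol, are about the same.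

Both saddle points share one shape, s-cis: the non-reacting carbonyl group on C4 has its oxygen on the same side of its bond to C4 as the double bond C4-N2. By bond order is meant the Wiberg bond order in the IAO basis, at B3LYP-D3(BJ)/def2-SVP. Two bonds are in the making at each saddle point. C4-C1 stands at 18% of its change in bond order at the transition state of the substituted carbon at substituted carbon path, and C9-C3 stands at 29% of its change in bond order. The other pairing of carbons has its own shares. C4-C3 stands at 21% of its change in bond order at the transition state of the substituted carbon at unsubstituted carbon path, and C9-C1 stands at 26% of its change in bond order.

The two barriers can now be set side by side. The barrier in electronic energy above the separated molecules at ωB97M-V/def2-TZVP//B3LYP-D3(BJ)/def2-SVP in the gas phase of the substituted carbon at unsubstituted carbon path and that of the substituted carbon at substituted carbon path lie 0.2 kcal/mol apart, which counts as about the same. The substituted carbon at substituted carbon path and the substituted carbon at unsubstituted carbon path lie too close to name a winner.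

What, then, sets the two saddle points apart? Taking the forming bonds as a pair, the mean share of their change in bond order that the two forming bonds have made at the transition state of the substituted carbon at substituted carbon path, 23%, and that at the transition state of the substituted carbon at unsubstituted carbon path, 24%, are about the same. On synchronicity, the synchronicity at the transition state of the substituted carbon at substituted carbon path, 0.76, is smaller than that at the transition state of the substituted carbon at unsubstituted carbon path, 0.88. As to the place along the path, the transition state is early in both paths.

The two products remain to be compared. For them, the reaction energy in electronic energy between the separate, relaxed molecules of the two sides at ωB97M-V/def2-TZVP//B3LYP-D3(BJ)/def2-SVP in the gas phase on the substituted carbon at unsubstituted carbon path, -72.7 kcal/mol, is higher than that on the substituted carbon at substituted carbon path, -75.7 kcal/mol.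

One further comparison of the barriers completes the account. The barrier in electronic energy above the separated molecules at B3LYP-D3(BJ)/def2-SVP in the gas phase on the substituted carbon at substituted carbon path, 1.0 kcal/mol, and that on the substituted carbon at unsubstituted carbon path, 1.7 kcal/mol, are about the same.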